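`C[C:3](=O)/[C:9](C)=[CH:6]\[C:2](N)=O`

An acetyl group sits on C9 and a primary amide group on C6 in the reaction `C[C:3](=O)/[C:9](C)=[CH:6]\[C:2](N)=O>>C[C:3](=O)[C:2](N)=O.C[C:9]#[CH:6]`. What is called its class here: steps of two public data sets, computed anew, whose bonds form, break and change in order between the same elements and in the same pattern as this one's. The reactant is one open-chain molecule built on the double bond C9-C6. C9 bears a methyl group and the acetyl group, whose carbonyl carbon is C3. C6 bears one hydrogen and the amide group, whose carbonyl carbon is C2. As drawn, C3 and C2 stand cis across C9-C6; C3 is singly bonded to C9, and C2 to C6. C3 also carries its oxygen and a methyl group, while C2 carries its oxygen and an amino group. Neither carbonyl carbon bears a hydrogen. One molecule is the whole of the reactant side, and two molecules stand on the product side. All the bonds that change join carbon to carbon. Two bonds break: C2-C6 and C3-C9. One bond forms: C2-C3, between the two carbonyl carbons. C9-C6 rises to a triple bond. The reacting atoms C2, C3, C9 and C6 form a ring of four atoms at the saddle point. The new C2-C3 bond makes `CC(=O)C(N)=O`, in which a ketone carbonyl and an amide carbonyl are directly bonded. The new triple bond makes `[CH:6]#[C:9]C`, propyne, in which C9 bears the methyl group and C6 the hydrogen. Gas phase, electronic energies, barriers from the minimum at the reactant end of the path; the geometries come from B3LYP-D3(BJ)/def2-SVP. This step's barrier reads 97.6 kcal/mol at B3LYP/def2-SVP and 97.0 kcal/mol at B3LYP-D3(BJ)/def2-SVP, a move by -0.6 kcal/mol. Over 64 steps of the class, computed alike, that change has a median of -0.1 kcal/mol; its middle eight tenths run from -0.8 kcal/mol to +0.5 kcal/mol: this step lies inside that span. Between B3LYP/def2-SVP and B3LYP-D3(BJ)/def2-SVP the class's median move is small, -0.1 kcal/mol: on a next step of this class computed alike it is the allowance that counts: 0.7 kcal/mol around the barrier at B3LYP/def2-SVP with the median added, as in eight of ten or more of these steps. On this step itself 97.6 kcal/mol with the median added gives 97.5 kcal/mol, 0.5 kcal/mol from the 97.0 kcal/mol at B3LYP-D3(BJ)/def2-SVP: within that allowance; with nothing added the two barriers lie 0.6 kcal/mol apart; this step is itself among the 64 steps counted.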